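`Nc1c[cH:3][cH:9][o:7]1`

I start with the bonds. C9-H9 breaks. C3-H9 forms. H9 leaves one ring carbon and lands on the neighbouring one. That is the whole move as drawn.

I look at the reactant, `Nc1c[cH:3][cH:9][o:7]1`. It is a five-membered ring with one oxygen, O7, and an amino group on the carbon at the other side of O7. C9 sits next to O7 and carries H9. C3 sits next to C9 and already carries a hydrogen of its own.

Now the product, `NC1=C[CH2:3][C-:9]=[O+:7]1`. C3 holds two hydrogens. C9 holds none, and it is drawn with a negative formal charge. O7 is drawn with a positive formal charge. The amino group is untouched.

At the saddle point H9, C9 and C3 form a three-membered ring. O7 stands outside that ring.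

I need one convention before any energy: barriers are counted from the minimum at the reactant end of the path; unless something else is named they are given in electronic energy, in the gas phase, at B3LYP-D3(BJ)/def2-SVP. The saddle point and the minima on both sides were optimised at B3LYP-D3(BJ)/def2-SVP. Every other level is a single point on those geometries.

My questions are plain. How high is the barrier at the geometry's own level? What do the other levels give for the same saddle point? By how much does each one differ from the geometry's own level, and in which direction?

Barriers come next, one level after another. In the calculation, on the geometries optimised at B3LYP-D3(BJ)/def2-SVP, the saddle point's and those of the minima on both sides, the barrier in electronic energy above the minimum at the reactant end of the path in the gas phase comes to 65.7 kcal/mol at B3LYP-D3(BJ)/def2-SVP, 65.7 kcal/mol at B3LYP/def2-SVP, 64.1 kcal/mol at M06-2X/def2-TZVP and 62.1 kcal/mol at ωB97M-V/def2-TZVP.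

Reaction energies get their own look. The geometry's own level yields a reaction energy of 56.8 kcal/mol in electronic energy between the minima at the two ends of the path at B3LYP-D3(BJ)/def2-SVP in the gas phase. The second level in my order has a reaction energy of 56.8 kcal/mol in electronic energy between the minima at the two ends of the path at B3LYP/def2-SVP//B3LYP-D3(BJ)/def2-SVP in the gas phase. The third level returns a reaction energy of 55.6 kcal/mol in electronic energy between the minima at the two ends of the path at M06-2X/def2-TZVP//B3LYP-D3(BJ)/def2-SVP in the gas phase. The fourth level comes out with a reaction energy of 53.0 kcal/mol in electronic energy between the minima at the two ends of the path at ωB97M-V/def2-TZVP//B3LYP-D3(BJ)/def2-SVP in the gas phase.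

Now the shifts of the barrier, in the same order of levels. In electronic energy in the gas phase, the change from B3LYP-D3(BJ)/def2-SVP to B3LYP/def2-SVP//B3LYP-D3(BJ)/def2-SVP moves the barrier, counted from the minimum at the reactant end of the path, by 0.0 kcal/mol, which counts as about the same. In electronic energy in the gas phase, the change from B3LYP-D3(BJ)/def2-SVP to M06-2X/def2-TZVP//B3LYP-D3(BJ)/def2-SVP lowers the barrier, counted from the minimum at the reactant end of the path, by 1.6 kcal/mol. In electronic energy in the gas phase, the change from B3LYP-D3(BJ)/def2-SVP to ωB97M-V/def2-TZVP//B3LYP-D3(BJ)/def2-SVP lowers the barrier, counted from the minimum at the reactant end of the path, by 3.6 kcal/mol.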